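The open-chain reactant `N[C:8](=[O:9])/[CH:3]=[CH:2]/O` carries a primary amide at C8 and a hydroxyl group at C2, with C3 standing between these two carbons. Ring closure joins the carbonyl oxygen O9 to C2, and the product `N[C:8]1=[CH:3][CH:2](O)[O:9]1` contains a ring of four atoms. As drawn, C2-O9 forms, C2-C3 drops to a single bond, C8-C3 rises to a double bond, and C8-O9 drops to a single bond. The second reaction, `N[C:8](=[O:9])/[C:3](N)=[CH:2]/O>>N[C:8]1=[C:3](N)[C@@H:2](O)[O:9]1`, is the same closure with one change: the hydrogen on C3 is replaced by an amino group. C3 itself takes part in no new bond. It is bonded directly to C2, the carbon that is attacked, and to C8, the carbon that bears the attacking oxygen.

From the structures alone, a forecaster expected the amino group to act as a lone-pair donor into the reacting double bond. The forecaster reasoned that this donation would put extra negative character on C2 and would leave that carbon less receptive to the approaching oxygen. It reasoned further that push-pull conjugation with the amide carbonyl across C3 would stabilise the open form, but this premise is mistaken: the amino group and the carbonyl are both attached to C3, so they are only cross-conjugated. On that mistaken premise, the conjugation with the carbonyl would be interrupted at the transition state and in the ring, so the donor was expected to return less stabilisation than it gave the reactant. The forecaster concluded that the amino member would start from a more stabilised reactant, and that the hydrogen member would have the lower barrier.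

For everything that follows, energies are given in electronic energy at ωB97M-V/def2-TZVP//B3LYP-D3(BJ)/def2-SVP in the gas phase, unless something else is named, and a barrier is counted from the minimum at the reactant end of the path. On the ranking of the two members: the blind forecast that the hydrogen member would have the lower barrier holds: the barrier in electronic energy above the minimum at the reactant end of the path at ωB97M-V/def2-TZVP//B3LYP-D3(BJ)/def2-SVP in the gas phase for the amino member, 47.2 kcal/mol, is higher than that for the hydrogen member, 43.0 kcal/mol. In the calculation, the barrier in electronic energy above the minimum at the reactant end of the path at ωB97M-V/def2-TZVP//B3LYP-D3(BJ)/def2-SVP in the gas phase of the amino member lies 4.2 kcal/mol above that of the hydrogen member. The blind forecast of 4.0 kcal/mol for the gap by which the hydrogen member would lie below the other, both barriers taken in electronic energy above the minimum at the reactant end of the path at ωB97M-V/def2-TZVP//B3LYP-D3(BJ)/def2-SVP in the gas phase, came out 0.2 kcal/mol too small, which counts as a hit.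

The next thing to ask about is the forming bond, which lies next to the substituted carbon. The optimised saddle points, in each of which the reacting atoms form a ring of four atoms, can be set side by side: C2-O9 at the transition state of the hydrogen member, 1.92 Å, and that bond at the transition state of the amino member, 1.92 Å, are about the same. As for the position along the path, the transition state is central in both members. Where the step ends is the remaining question, and here the reaction energy in electronic energy between the minima at the two ends of the path at ωB97M-V/def2-TZVP//B3LYP-D3(BJ)/def2-SVP in the gas phase for the hydrogen member, 33.4 kcal/mol, is lower than that for the amino member, 36.2 kcal/mol. At the level used for the geometries themselves, the calculation finds a barrier for the hydrogen member of 44.9 kcal/mol in electronic energy above the minimum at the reactant end of the path at B3LYP-D3(BJ)/def2-SVP in the gas phase. The other saddle point corresponds to a barrier for the amino member of 48.5 kcal/mol in electronic energy above the minimum at the reactant end of the path at B3LYP-D3(BJ)/def2-SVP in the gas phase.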